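Student: What goes on in this step, `C(OCCc1cc(c([c:6]c1)OC[CH:1]=[CH2:9])N)(=O)/C=C/c1cc(c(O)c(c1)OC)OC>>Oc1c(OC)cc(cc1OC)/C=C/C(OCCc1c[c:6]2c(OC[CH:1][CH2:9]2)c(N)c1)=O`, and how high is its barrier?

Tutor: Let us begin with the structures as drawn. On the left, C6 is a ring carbon that carries the radical centre and has no hydrogen. One ring neighbour of C6 bears the oxygen of the allyloxy group, and the next ring carbon along bears the amino group. The ring neighbour on the other side of C6 carries a hydrogen. From the oxygen, a methylene group links to C1, and C1 is double-bonded to the terminal carbon C9. The ester chain and the phenol ring beyond it hold no reacting atom.

On the right, C6 is bonded to C9, the terminal carbon, and C1 carries the radical centre. So C9-C6 forms and C9-C1 drops to a single bond. As drawn, the step is an attack of an aryl radical on an allyl group that closes a six-membered ring.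

Now compare the pictures. What is the double bond like on the left? The reactant has C9-C1 of length 1.32 Å at the reactant end. How close are C9 and C6 at the transition state, and what has become of C9-C1 there? The calculation places them at a C9-C6 distance of 2.32 Å in the transition structure and a C9-C1 distance of 1.34 Å in the transition state. For the product, the computed structure shows a C9-C6 separation of 1.51 Å at the path's end and a C9-C1 distance of 1.48 Å at the end of the path.

That leaves your question about the height. The origin of both geometries and energies is OrbMol v2, which is a neural network potential. The zero is the path's first minimum, with gas-phase electronic energy. This step has a barrier of 7.7 kcal/mol. And where does it come out? The product lies at a reaction energy of -38.5 kcal/mol, between the minima at either end. The path started from a single starting conformer. The potential was built to copy ωB97M-V with def2-TZVPD.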